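As drawn, the two carbons that lose their bonds to nitrogen carry different groups, and the reaction is read here with those groups in view: `C[C@@H]1[C@@H](CO)[C@@H:2]2[N:8]=[N:7][C@@:6]1(C)[N:4]=[N:5]2>>C[C@@H]1[C@@H](CO)[CH:2]=[N:8][N:7]=[C:6]1C.[N:5]#[N:4]`. C6 bears a methyl group and C2 bears a hydrogen atom. Each of these two carbons also has a ring carbon as its neighbour: the one beside C6 carries a methyl group, and the one beside C2 carries a hydroxymethyl group. The step drawn here, read from left to right, is a retro-Diels-Alder loss of dinitrogen from the bicyclic adduct of an azine and an alkene.

The reactant `C[C@@H]1[C@@H](CO)[C@H:2]2[N:5]=[N:4][C@:6]1(C)[N:7]=[N:8]2` is a frame of eight ring atoms, in which C2 and C6 are the bridgeheads and three bridges of two atoms each run between them. One bridge is N4 and N5, joined by a double bond. A second is N7 and N8, also joined by a double bond. The third is the pair of ring carbons that carry the methyl and hydroxymethyl groups. Any two of the bridges, with C2 and C6, make a ring of six atoms.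

Two bonds break in the step: C6-N4 and N5-C2. That takes the N4 and N5 bridge out of the frame as dinitrogen, `[N:5]#[N:4]`, in which N4-N5 rises to a triple bond. What remains is `C[C:6]1=[N:7][N:8]=[CH:2][C@H](CO)[C@H]1C`, a single ring of six atoms: C2, N8, N7, C6 and the two substituted carbons. In this ring C6-N7 rises to a double bond, C2-N8 rises to a double bond, and N8-N7 drops to a single bond. Every one of these three changes is a change of order between atoms already joined in the reactant. The two substituted ring carbons keep their groups as drawn, the methyl group stays on C6, and C2 keeps its hydrogen.

The drawing settles which bonds change and between which atoms. It holds no distance, and it leaves open how far C6-N4 and N5-C2 have gone at the saddle point. Those questions belong to the path followed from the saddle point to both ends, and to the other steps of the class.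

How far a bond has come means the share that it has made of its change in Wiberg bond order between the path's two ends; energies are electronic, at B3LYP-D3(BJ)/def2-SVP, in the gas phase, counted from the minimum at the reactant end of the path. The step has a barrier of 11.6 kcal/mol and a reaction energy of -32.5 kcal/mol. The saddle point has C6-N4 at 1.83 Å (bond order 0.54) and N5-C2 at 1.83 Å (bond order 0.55). The 376 steps of its class, computed alike, have a median of 39% for how far the two breaking bonds have come at the saddle point, and eight of ten lie between 36% and 42%; here it is 45% on the mean: this step lies over the upper end of that span. Up to a reaction energy of -35.3 kcal/mol, their median, these steps make up the more downhill half, with saddle points at a median of 38%; the other half at 39%: within a point of each other: in this class the two halves do not part; this step is of the less downhill half. Beside two other classes computed alike, from the most downhill on, each with its median reaction energy and the median of how far the bonds have come at its saddle points: this step's class, 376 steps: -35.3 kcal/mol, 39%; a 1,3-dipolar cycloaddition of a nitrile oxide to a carbonyl group, 72 steps: -27.9 kcal/mol, 30%; an addition of a carboxylic acid to a carbodiimide over a ring of six, giving the O-acylisourea, 47 steps: -5.9 kcal/mol, 48%. In this step's class the bonds have come within 3 points of the class's median in eight of ten or more of the steps: so much to allow for on a next step of the class.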